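Question: for the rearrangement `C=[C:8]=[C:2](C)[C@@H:5](N)[C:3](C)=O>>C=[C:8]([C:3](C)=O)/[C:2](C)=[CH:5]\N`, what does a reader of the structures alone forecast for the barrier, for the lengths of the two changing single bonds and for the position of the transition state, and what does the calculation give?

The forecaster thought at once of an acyl group shifting within one molecule. It pictured a bridged transition state, in which the acetyl carbon would be partly bonded to both ends of a three-carbon unit. The forecaster reasoned that the amino group should ease the stretching of the breaking bond. It reasoned that the carbonyl group should take up electron density, so that the shift would have a push-pull character. The forecaster argued that both effects should make the climb cheaper than in a bare skeleton. It thought, on the other side, that the orbital overlap in so small a cyclic array would be poor, so that the shift should remain costly. From these two considerations the forecaster concluded that the barrier would be high but accessible. The forecaster judged that the product should be strongly preferred, because an allene would give way to a conjugated diene bearing an enamine and an enone. The breaking bond was expected to be somewhat stretched, and the forming bond was expected to be still long. The forecaster concluded that the transition state would be central.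

Now the structures themselves. In the reactant `C=[C:8]=[C:2](C)[C@@H:5](N)[C:3](C)=O` the acetyl carbon C3 is bonded to C5, which also carries the amino group. C5 is bonded to C2, the methyl-bearing end of the allene, and C2 is doubly bonded to the middle allene carbon C8. In the product `C=[C:8]([C:3](C)=O)/[C:2](C)=[CH:5]\N` the acetyl group stands on C8. Between the two pictures C3-C5 breaks and C3-C8 forms. C8-C2 drops to a single bond, and C2-C5 rises to a double bond. The four reacting atoms C3, C5, C2 and C8 make up a ring of four atoms at the transition state.

For the geometry of that ring the calculation gives lengths of 2.16 Å for C3-C5 and 2.13 Å for C3-C8 at the transition state. A word on terms: by bond order is meant the Wiberg bond order in the IAO basis, by charge the IAO charge, at B3LYP-D3(BJ)/def2-SVP on the data set's geometries. The two bonds to the acetyl carbon appear as C3-C5 with a bond order of 0.30 at the transition state and C3-C8 with a bond order of 0.33. In the three-carbon unit the calculation gives C8-C2 with a bond order of 1.22 and C2-C5 with a bond order of 1.20. On how far each of the two single bonds has come: C3-C5 stands at 68% of its change in bond order, and C3-C8 stands at 34% of its change in bond order. For the pair as a whole, on average the two forming and breaking bonds stand at 51% of their change in bond order. The migrating carbon carries a charge of 0.36 e on C3, and its two partners carry a charge of -0.13 e on C8 and a charge of -0.08 e on C5.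

The remaining question is how high the saddle point stands. By convention, energies are given in electronic energy at B3LYP-D3/TZVP in the gas phase, unless something else is named, and a barrier is counted from the reactant as the data set optimised it on its own. Bond orders and charges are ours, at B3LYP-D3(BJ)/def2-SVP on the geometries of the RGD1 data set; the energies are that set's own, at B3LYP-D3/TZVP; the set assigned the saddle point to this reaction with a trained classifier, and it reports no path followed from it at a DFT level. The data set lists this step in the opposite direction: the side told here as the reactant is the one that it lists as the product, and the barrier told here is counted from the data set's own energies of the saddle point and of that side. For the climb the calculation gives a 56.7 kcal/mol barrier in electronic energy at B3LYP-D3/TZVP in the gas phase (above the reactant as the data set optimised it on its own). For the balance between the two sides it gives a reaction energy of -17.1 kcal/mol in electronic energy at B3LYP-D3/TZVP in the gas phase (between the molecules of the two sides, each as the data set optimised it on its own). The way back comes out as a 73.8 kcal/mol reverse barrier in electronic energy at B3LYP-D3/TZVP in the gas phase (above the product as the data set optimised it on its own).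

The verdicts follow, item by item. On the breaking bond: the blind forecast of 2.05 Å for C3-C5 at the transition state is 0.11 Å shorter than the calculated value and counts as a hit. On the forming bond: the forecast of 2.25 Å for C3-C8 is 0.12 Å longer than the calculated value and counts as a hit. On the position of the saddle point: the blind forecast that the transition state would be central holds: the saddle point is central. On the height of the climb: the blind forecast of 37.0 kcal/mol for the barrier in electronic energy at B3LYP-D3/TZVP in the gas phase (above the reactant as the data set optimised it on its own) lies 19.7 kcal/mol under the calculated value.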